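Which bonds are new and which are gone in the step `Cl/[C:5]([CH3:7])=[CH:8]/[CH:6]=[O:1]>>Cl[C:5](=[CH2:7])/[CH:8]=[CH:6]\[OH:1]`, and between which atoms? The drawing puts a chlorine atom on C5, the carbon that bears the methyl group C7; C6 is the carbonyl carbon of an aldehyde, with O1 as its oxygen and C8 between it and C5. As drawn, from left to right, this step is a [1,5] sigmatropic shift of hydrogen from a methyl group, cis to the carbonyl group, to the oxygen of an enone or enal, giving a dienol. The reactant `[CH3:7]/[C:5](Cl)=[CH:8]\[CH:6]=[O:1]` is a chlorinated enal, and the product `[CH2:7]=[C:5](Cl)/[CH:8]=[CH:6]\[OH:1]` is a chlorinated dienol with its hydroxyl group on C6. On the product side H7-O1 is new, and H7-C7 is gone. C7-C5 rises to a double bond. C8-C6 rises to a double bond. C5-C8 drops to a single bond. C6-O1 drops to a single bond. C7 is a methylene end on the product side, with two hydrogens where the methyl group had three. The two reaction energies told here are taken between the reactant and the product, each at its lowest located minimum, as the product side's energy less the reactant side's; throughout this class one molecule becomes another; energies, geometries and harmonic frequencies alike come from B3LYP-D3(BJ)/def2-SVP, gas phase. For this step the calculation gives a reaction energy of 8.5 kcal/mol in electronic energy and of 9.2 kcal/mol with zero-point energy: its correction is +0.7 kcal/mol. Every vibration keeps some energy even at absolute zero, its zero-point energy; no molecule is gained or lost here, so the correction reflects stiffer or softer vibrations, not more or fewer of them. Taking every class together, over 14,077 computed steps in which one molecule becomes another, none larger than 26 non-hydrogen atoms, the corrections centre on a median of 0.0 kcal/mol, with four in five between -0.9 kcal/mol and +1.8 kcal/mol; so a step of no known class is estimated by its electronic reaction energy unchanged, with 1.8 kcal/mol as the margin. Among 153 counted steps of this class the median correction is +0.8 kcal/mol; +0.5 kcal/mol to +1.0 kcal/mol holds four in five; this step's own correction lies inside that range. On a further step of the class the estimate of the reaction energy with zero-point energy is its electronic reaction energy plus 0.8 kcal/mol, give or take 0.3 kcal/mol, as far as that range reaches from the median; a margin here is on the correction alone, not on the reaction energy's own accuracy. Here the rule by the count of molecules leaves 8.5 kcal/mol as it stands, and the calculation gives 9.2 kcal/mol: a gap of 0.7 kcal/mol, inside that rule's margin of 1.8 kcal/mol. With the class known, 8.5 kcal/mol plus 0.8 kcal/mol comes to 9.3 kcal/mol, which leaves 0.1 kcal/mol to the computed 9.2 kcal/mol, inside the class's margin of 0.3 kcal/mol; here the class's rule comes nearer.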